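`COc1cccc([C:1]#[N+:5][S-:6])c1.C[C:9]#[C:7]Br`

We have two bonds to make on this board, C1-C7 and S6-C9, and the drawing marks none for breaking. C1-N5 and C7-C9 are both drawn triple on the left, and both stay in place as bonds of the new ring.

Let us write the step out in full: `COc1cccc([C:1]#[N+:5][S-:6])c1.C[C:9]#[C:7]Br>>COc1cccc(-[c:1]2[n:5][s:6][c:9](C)[c:7]2Br)c1`.

We start with the left-hand partner. C1 carries a benzene ring with a methoxy group, and that group stands meta to C1. Bonded to C1 is N5, with a positive formal charge, and bonded to N5 is S6, with a negative one. The three atoms C1, N5 and S6 make up the chain that the other partner has to bridge. That other partner is a short alkyne: C9 bears a methyl group and C7 a bromine atom.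

Now the right-hand side. C7, with its bromine, is the atom that meets C1, and C9, with its methyl group, is the atom that meets S6. The methoxyphenyl group stays on C1. The product holds a five-membered ring in which nitrogen and sulfur are neighbours, and both formal charges of the left-hand partner are gone.

The step drawn here, read from left to right, is a 1,3-dipolar cycloaddition of a nitrile sulfide to an alkyne.

We want energies and bond orders from here on, so two conventions go on the board. Barriers are counted from the complex of the two partners; unless something else is named they are given in electronic energy, in the gas phase, at B3LYP-D3(BJ)/def2-SVP. By bond order is meant the Wiberg bond order in the IAO basis, by charge the IAO charge.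

Where along the path does the transition state lie? The transition state comes at 23% of the stretch of the path in which the bonds change, and judged by how far the bond changes have come, the transition state is early.

We put a finger on C1-C7 and S6-C9: at 23% of the stretch of the path in which the bonds change the electronic energy at B3LYP-D3(BJ)/def2-SVP in the gas phase is 17.6 kcal/mol above the complex of the two partners, with C1-C7 at 2.39 Å (bond order 0.20), S6-C9 at 2.70 Å (0.22).

How high is the barrier? In the calculation the step has a 17.6 kcal/mol barrier in electronic energy above the complex of the two partners at B3LYP-D3(BJ)/def2-SVP in the gas phase. Beside it stands a 19.7 kcal/mol barrier in electronic energy above the complex of the two partners at ωB97M-V/def2-TZVP//B3LYP-D3(BJ)/def2-SVP in the gas phase.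

Along the path the bonds change in one stage.

Where do C1-C7 and S6-C9 stand once we walk on toward the right-hand side of the board? At 98% of the stretch of the path in which the bonds change the electronic energy at B3LYP-D3(BJ)/def2-SVP in the gas phase is 56.6 kcal/mol below the complex of the two partners, with C1-C7 at 1.48 Å (bond order 1.16), S6-C9 at 1.87 Å (1.08).

Mind that the point at 98% of that stretch is not the path's end: its energy stands 15.8 kcal/mol above the minimum at the product end of the path. The calculation gives a reaction energy in electronic energy between the minima at the two ends of the path at B3LYP-D3(BJ)/def2-SVP in the gas phase that comes to -72.4 kcal/mol. With the geometries unchanged, a better level, ωB97M-V/def2-TZVP, gives this step a reaction energy of -81.6 kcal/mol.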